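On the alkyne `Brc1ccc(C[C:1]#[CH:8])cc1`, C1 bears a methylene group that leads to a para-bromophenyl ring, and C8 bears a hydrogen. On `[CH2:2]=[N+:6]=[N-:4]`, C2 carries two hydrogens, N6 stands next to it, and N4 is the terminal nitrogen. The two molecules join into `Brc1ccc(C[C:1]2=[CH:8][N:4]=[N:6][CH2:2]2)cc1`. The product holds a five-membered ring. In that ring C2 still carries its two hydrogens, the benzyl substituent stands on C1, and C8 keeps its hydrogen. Two bonds form, C2-C1 and N4-C8. C2-N6 drops to a single bond, and C1-C8 drops to a double bond.

The step drawn here, read from left to right, is a 1,3-dipolar cycloaddition of a diazo compound to an alkyne.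

The forecaster reasoned that two new sigma bonds should outweigh the two pi bonds spent, so the step should release energy. The forecaster expected a limit on that release, since C2 would stay tetrahedral and the ring would still need a hydrogen shift. For the barrier, the forecaster judged the substituent on the alkyne almost neutral. It reasoned that the diazo carbon would prefer the terminal alkyne carbon. The forecaster expected a cost from C2 arriving at C1 next to the benzyl group, and this path should lie above the alternative orientation.

The setting, unless another is named: electronic energy, ωB97M-V/def2-TZVP//B3LYP-D3(BJ)/def2-SVP, the gas phase, with a barrier measured from the separated molecules. The saddle point holds the reacting atoms in a ring of five atoms. For this saddle point the calculation finds a barrier that comes to 16.6 kcal/mol above the separated molecules, in electronic energy at ωB97M-V/def2-TZVP//B3LYP-D3(BJ)/def2-SVP in the gas phase. The blind forecast of 18.0 kcal/mol for the barrier in electronic energy above the separated molecules at ωB97M-V/def2-TZVP//B3LYP-D3(BJ)/def2-SVP in the gas phase lies 1.4 kcal/mol over the calculated value and counts as a hit.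

The same structures can carry other levels of theory. With the saddle point and the minima on both sides kept as optimised at B3LYP-D3(BJ)/def2-SVP, the barrier in electronic energy above the separated molecules in the gas phase comes to 13.1 kcal/mol at B3LYP-D3(BJ)/def2-SVP, 11.2 kcal/mol at B3LYP-D3(BJ)/6-31G(d), 14.6 kcal/mol at M06-2X/6-31G(d), 18.4 kcal/mol at ωB97X-D/def2-TZVP and 16.6 kcal/mol at ωB97M-V/def2-TZVP. Each of these values can then stand beside the value from the level of the geometries. A comparison within one functional comes first: set against B3LYP-D3(BJ)/def2-SVP, B3LYP-D3(BJ)/6-31G(d)//B3LYP-D3(BJ)/def2-SVP lowers the barrier, counted from the separated molecules, by 1.9 kcal/mol; both barriers are in electronic energy in the gas phase. Another functional enters next: set against B3LYP-D3(BJ)/def2-SVP, M06-2X/6-31G(d)//B3LYP-D3(BJ)/def2-SVP raises the barrier, counted from the separated molecules, by 1.5 kcal/mol; both barriers are in electronic energy in the gas phase. A third functional comes last: set against B3LYP-D3(BJ)/def2-SVP, ωB97X-D/def2-TZVP//B3LYP-D3(BJ)/def2-SVP raises the barrier, counted from the separated molecules, by 5.3 kcal/mol; both barriers are in electronic energy in the gas phase.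

The path ends with a reaction energy of -52.7 kcal/mol between the minima at the two ends of the path, in electronic energy at ωB97M-V/def2-TZVP//B3LYP-D3(BJ)/def2-SVP in the gas phase. The geometry's own level gives a reaction energy of -49.8 kcal/mol between the minima at the two ends of the path, in electronic energy at B3LYP-D3(BJ)/def2-SVP in the gas phase. The step also has a reaction energy of -56.7 kcal/mol between the separate, relaxed molecules of the two sides, in electronic energy at ωB97M-V/def2-TZVP//B3LYP-D3(BJ)/def2-SVP in the gas phase. The blind forecast of -52.0 kcal/mol for the reaction energy in electronic energy between the separate, relaxed molecules of the two sides at ωB97M-V/def2-TZVP//B3LYP-D3(BJ)/def2-SVP in the gas phase lies 4.7 kcal/mol over the calculated value.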